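The drawing `O=[C:8]=[C:7](F)F.COC(C)(C)[C:6]#[CH:4]>>COC(C)(C)[C:6]1=[CH:4][C:7](F)(F)[C:8]1=O` places two fluorine atoms on C7 and, on C6, a carbon that carries two methyl groups and a methoxy group. The step drawn here, read from left to right, is a [2+2] cycloaddition of a ketene with an alkyne to a cyclobutenone. In the ketene `O=[C:8]=[C:7](F)F`, C8 stands between the oxygen atom and C7, with a double bond to each, and it bears no further group. The alkyne `[CH:4]#[C:6]C(C)(C)OC` has its triple bond between C6 and C4; C4 is the terminal carbon and bears one hydrogen, and C6 is the internal carbon. Two bonds form between the molecules: C7-C4 joins the carbon with the fluorine atoms to the terminal carbon, and C8-C6 joins the carbon with the oxygen atom to the internal carbon. C7-C8 drops to a single bond, and C6-C4 drops to a double bond. New in the product `COC(C)(C)[C:6]1=[CH:4][C:7](F)(F)[C:8]1=O` is a four-membered ring running C4, C6, C8, C7; C7 now has four single bonds, C8 is a ring ketone carbon, and C4 and C6 are the two alkene carbons of the ring. The two barriers told here count from the separated molecules; in this class two molecules meet at the saddle point; all at B3LYP-D3(BJ)/def2-SVP, geometries and harmonic frequencies too, as ideal gases at 298.15 K and 1 atm each. A Gibbs free energy of activation adds to the electronic barrier the changes in zero-point energy, thermal enthalpy and, times minus the temperature, entropy. +12.3 kcal/mol: that is the correction of this step, whose barrier is 2.2 kcal/mol in electronic energy and 14.5 kcal/mol in free energy. +12.2 kcal/mol is the entropy term by itself: where two molecules moved and turned freely, one unit does so at the saddle point, and the rest has become vibration. With 102 of the class's steps counted the median correction is +12.4 kcal/mol; four in five range from +10.4 kcal/mol to +14.0 kcal/mol; the step told here lies inside that range. On a further step of the class add 12.4 kcal/mol to the electronic barrier and keep a margin of 2.0 kcal/mol: that held in at least four of five counted steps. On this step the rule predicts 14.6 kcal/mol, the calculation finds 14.5 kcal/mol, 0.1 kcal/mol away, inside the margin.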